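`CC(C)(c1cccc(Cl)c1)[C:9]#[CH:4].C[S:6][OH:5]>>CC(C)(c1cccc(Cl)c1)/[CH:9]=[CH:4]/[S@:6](C)=[O:5]`

`CC(C)(C1CCC1)[C:9]#[CH:4].C[S:6][OH:5]>>CC(C)(C1CCC1)/[CH:9]=[CH:4]/[S@:6](C)=[O:5]`

Taken from left to right as drawn, the one reaction is a syn addition of a sulfenic acid to an alkyne over five centres, giving the vinyl sulfoxide and so is the other.

The single change between the two structures is one group on the carbon that carries the two methyl groups: a 3-chlorophenyl group in the 3-chlorophenyl member, a cyclobutyl group in the cyclobutyl member. In the 3-chlorophenyl member that group is a benzene ring with chlorine meta to the point of attachment; in the cyclobutyl member it is a saturated ring of four carbons. On the left-hand side of each reaction stand two separate molecules. One is the alkyne, with a C9-C4 triple bond and a hydrogen atom on C4. The other is the sulfenic acid, in which S6 carries a methyl group and O5, and O5 carries H5. On the right-hand side stands one molecule, the vinyl sulfoxide. It has two bonds that the left-hand side lacks: C9-H5 and C4-S6. The bond O5-H5 is gone. C9-C4 is drawn there as a double bond, and the sulfur-oxygen bond is drawn double as well. S6 is drawn as a stereocentre, and across the carbon-carbon double bond S6 and the carbon with the two methyl groups stand trans. On each side of each reaction the changed group is attached to that carbon, which is bonded to C9. One carbon therefore lies between the group and C9, and none of the group's own bonds forms or breaks.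

Neither the kind of energy nor the medium changes: each number is an electronic reaction energy in the gas phase; either member's reaction energy is a difference between the separate, relaxed molecules of the two sides: right-hand side less left-hand side; two reaction energies within 1.0 kcal/mol of each other are too close to call; otherwise the more negative one is named as the lower; reactants and products keep the structures optimised at B3LYP-D3(BJ)/def2-SVP, at whichever level their energy is computed.

The reaction energies at B3LYP-D3(BJ)/def2-SVP are -26.5 kcal/mol (the 3-chlorophenyl member) and -25.2 kcal/mol (the cyclobutyl member), so that the 3-chlorophenyl member lies 1.3 kcal/mol lower.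

At ωB97M-V/def2-TZVP the reaction energy of the 3-chlorophenyl member is -31.3 kcal/mol and that of the cyclobutyl member -29.9 kcal/mol: the 3-chlorophenyl member is lower in reaction energy by 1.4 kcal/mol.

Run the cyclobutyl member's reaction forwards and the 3-chlorophenyl member's backwards, on paper: the energy of that exchange is the cyclobutyl member's reaction energy less the 3-chlorophenyl member's.

Between B3LYP-D3(BJ)/def2-SVP and ωB97M-V/def2-TZVP the shifts in reaction energy are -4.8 kcal/mol for the 3-chlorophenyl member, -4.7 kcal/mol for the cyclobutyl member; with its sign, the difference is +1.3 kcal/mol before and +1.4 kcal/mol after the change, 0.1 kcal/mol apart.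

For 217 pairs from 172 reactions of the class, the median sizes are 4.4 kcal/mol for the shift of a reaction energy and 0.5 kcal/mol for the change of a difference; in eight pairs out of ten the change stays at 1.2 kcal/mol or less; 144 pairs can be ranked at B3LYP-D3(BJ)/def2-SVP, and at ωB97M-V/def2-TZVP the ranking is unchanged in 124, reversed in none and lost, as too close, in 20; this pair was itself counted.

In the case of one more pair from this class, estimate the difference at ωB97M-V/def2-TZVP by the one at B3LYP-D3(BJ)/def2-SVP; eight times out of ten the two lie within 1.2 kcal/mol; the lower member stays the lower in 124 of 144 pairs that can be ranked; for a single reaction energy the median shift is 4.4 kcal/mol, two times the difference's 0.5 kcal/mol or more; the 1.2 kcal/mol reflects how the differences scatter, not how accurate either level is.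

In this pair the difference changes by 0.1 kcal/mol, within the rule's 1.2 kcal/mol; and the 3-chlorophenyl member keeps the lower reaction energy from B3LYP-D3(BJ)/def2-SVP to ωB97M-V/def2-TZVP.

How often such an estimate holds was counted on some computed cases of the class; for further cases it may hold less often.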